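The bonds come first. Reading `C=C[N:1]=[N+:4]=[N-:7].COC(=O)OC[C:8]#[CH:2]>>C=C[n:1]1[n:4][n:7][c:8](COC(=O)OC)[cH:2]1`, I have two bonds to make, N1-C2 and N7-C8, and no bond is drawn as breaking. N1 carries the vinyl group. N7 is the terminal nitrogen of the azide, and N4 is the central one. C2 is the alkyne carbon with the hydrogen. C8 carries the side chain, a methylene linked to the methyl carbonate. The step drawn here, read from left to right, is a 1,3-dipolar cycloaddition of an azide to an alkyne. Closing both bonds gives a five-membered ring of N1, N4, N7, C8 and C2. C2-C8 stays in that ring, and so does N4-N7.

Now I fix the structures. The saddle point and the minima on both sides were optimised at B3LYP-D3(BJ)/def2-SVP, and every other level here is a single-point energy on those structures. I have two questions. How high is the barrier at each level? How far apart do the levels put it?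

Unless something else is named, an energy here is an electronic energy at B3LYP-D3(BJ)/def2-SVP in the gas phase and a barrier is counted from the separated molecules. For the structures as they stand, the calculation gives a 12.5 kcal/mol barrier above the separated molecules, in electronic energy at B3LYP-D3(BJ)/def2-SVP in the gas phase. Next I keep the basis set of the geometry's level and change the functional. That step brings me to a 16.8 kcal/mol barrier above the separated molecules, in electronic energy at ωB97X-D/def2-SVP//B3LYP-D3(BJ)/def2-SVP in the gas phase. Then I keep that functional and swap the basis set. Now I have an 18.6 kcal/mol barrier above the separated molecules, in electronic energy at ωB97X-D/6-311+G(d,p)//B3LYP-D3(BJ)/def2-SVP in the gas phase.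

Next I turn to the finished ring against the starting molecules. I begin with a reaction energy of -76.0 kcal/mol between the separate, relaxed molecules of the two sides, in electronic energy at B3LYP-D3(BJ)/def2-SVP in the gas phase. With the basis set kept and the functional changed, I read a reaction energy of -82.3 kcal/mol between the separate, relaxed molecules of the two sides, in electronic energy at ωB97X-D/def2-SVP//B3LYP-D3(BJ)/def2-SVP in the gas phase. With the basis set swapped as well, I arrive at a reaction energy of -76.6 kcal/mol between the separate, relaxed molecules of the two sides, in electronic energy at ωB97X-D/6-311+G(d,p)//B3LYP-D3(BJ)/def2-SVP in the gas phase.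

Now I set each barrier against the geometry's own level, in the same order. With the basis set kept, in electronic energy in the gas phase, the change from B3LYP-D3(BJ)/def2-SVP to ωB97X-D/def2-SVP//B3LYP-D3(BJ)/def2-SVP raises the barrier, counted from the separated molecules, by 4.3 kcal/mol. With the basis set swapped as well, in electronic energy in the gas phase, the change from B3LYP-D3(BJ)/def2-SVP to ωB97X-D/6-311+G(d,p)//B3LYP-D3(BJ)/def2-SVP raises the barrier, counted from the separated molecules, by 6.1 kcal/mol.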